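What has to be made and broken in `C[C:7](=[CH2:9])[N-:4][N+:2]#[C:1]c1ccccc1>>C[C:7]1=[N:4][N:2]=[C:1](c2ccccc2)[CH2:9]1`? C1-C9 has to be made, and as drawn no bond has to be broken outright. The rest is a reshuffling of drawn bond orders: C7-C9 drops to a single bond, N4-C7 rises to a double bond, and C1-N2 is drawn triple on the left and double on the right. The reactant is an open chain with a formal negative charge on N4 and a formal positive charge on N2. The product carries no formal charge and is a five-membered ring holding C1, N2, N4, C7 and C9, with the phenyl group on C1 and the methyl group on C7. As drawn, from left to right, this step is a 1,5-electrocyclisation of an N-vinyl nitrile imine.

A drawing gives no energies, and a sceptic asks where any energy comes from. The saddle point and the minima on both sides were optimised at B3LYP-D3(BJ)/def2-SVP, and each further level here is a single point on those structures. Two things have to be known at every level: how high is the barrier, and how much energy separates the two sides? Barriers are counted from the reactant at its lowest located minimum; unless something else is named they are given in electronic energy, in the gas phase, at B3LYP-D3(BJ)/def2-SVP.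

The geometry's own level comes up for questioning to begin with. There the step faces a 17.1 kcal/mol barrier in electronic energy above the reactant at its lowest located minimum at B3LYP-D3(BJ)/def2-SVP in the gas phase. Between its two ends stands a reaction energy of -40.3 kcal/mol in electronic energy between the separate, relaxed molecules of the two sides at B3LYP-D3(BJ)/def2-SVP in the gas phase.

Does that barrier belong to this one level alone? A second functional, with its own basis set, is the test. Next comes a 15.0 kcal/mol barrier in electronic energy above the reactant at its lowest located minimum at ωB97X-D/6-311+G(d,p)//B3LYP-D3(BJ)/def2-SVP in the gas phase. How large is the shift, and which way does it go? Set against B3LYP-D3(BJ)/def2-SVP, ωB97X-D/6-311+G(d,p)//B3LYP-D3(BJ)/def2-SVP lowers the barrier, counted from the reactant at its lowest located minimum, by 2.1 kcal/mol, both in electronic energy in the gas phase. The two ends of the step are now separated by a reaction energy of -49.5 kcal/mol in electronic energy between the separate, relaxed molecules of the two sides at ωB97X-D/6-311+G(d,p)//B3LYP-D3(BJ)/def2-SVP in the gas phase.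

One question is still open: what does that second functional give with another basis set? The step then faces a 16.1 kcal/mol barrier in electronic energy above the reactant at its lowest located minimum at ωB97X-D/def2-TZVP//B3LYP-D3(BJ)/def2-SVP in the gas phase. Its two ends are separated by a reaction energy of -48.2 kcal/mol in electronic energy between the separate, relaxed molecules of the two sides at ωB97X-D/def2-TZVP//B3LYP-D3(BJ)/def2-SVP in the gas phase.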